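Let us look at what sits on and beside the reacting atoms in `C[CH2:5][OH:3].C1COC(C[CH:7]=[O:1])O1>>C[CH:5]=[O:3].C1COC(C[CH2:7][OH:1])O1`. On the left we have an alcohol: C5 carries a methyl group, H5, a second hydrogen and O3, and O3 carries H3. Its partner is an aldehyde: C7 carries one hydrogen, a methylene group and a double bond to O1. That methylene group is attached to a five-membered ring holding two oxygens. On the right, C5 has become an aldehyde carbon, and C7 now carries the former H5 while O1 carries the former H3. Reading across the arrow, we see H5-C5 and O3-H3 break, while H5-C7 and H3-O1 form. C5-O3 rises to a double bond and C7-O1 drops to a single bond.

The step drawn here, read from left to right, is an uncatalysed transfer of two hydrogens from an alcohol to a carbonyl group.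

The forecaster reasoned that with no metal at hand the carbonyl would have to pyramidalize and the carbon-hydrogen bond would have to stretch before the hydrogen finds a good acceptor. The forecaster judged that this distortion should set the barrier. The forecaster thought the shift between the oxygens would come more easily, though it should still have to run in concert.

For the energy of the reaction, the forecaster argued that each side holds one simple aldehyde and one primary alcohol, so the exchange should be close to thermoneutral. The forecaster reasoned that the new hydroxyl group could make a weak contact with a ring oxygen, which should tip the balance slightly toward the products.

Now we need an energy. The level is ωB97M-V/def2-TZVP//B3LYP-D3(BJ)/def2-SVP in the gas phase, the energies are given in electronic energy and a barrier is counted from the separated molecules, unless something else is named. How high is the climb? For the saddle point we find a barrier that comes to 26.4 kcal/mol above the separated molecules, in electronic energy at ωB97M-V/def2-TZVP//B3LYP-D3(BJ)/def2-SVP in the gas phase. The blind forecast of 38.0 kcal/mol for the barrier in electronic energy above the separated molecules at ωB97M-V/def2-TZVP//B3LYP-D3(BJ)/def2-SVP in the gas phase proved 11.6 kcal/mol too high.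

One saddle point can carry several numbers, all of them correct, and we take the kinds of energy one at a time. The zero-point energy comes next, with a barrier that comes to 24.0 kcal/mol above the separated molecules, in electronic energy with zero-point energy at ωB97M-V/def2-TZVP//B3LYP-D3(BJ)/def2-SVP in the gas phase. The enthalpy of activation is the heat content of the saddle point minus that of the separated molecules, with zero-point and thermal energy included. On the board we write a barrier that comes to 23.1 kcal/mol above the separated molecules, in enthalpy at ωB97M-V/def2-TZVP//B3LYP-D3(BJ)/def2-SVP in the gas phase. Free energy is the next column, and here we have a barrier that comes to 36.2 kcal/mol above the separated molecules, in free energy (harmonic, 1 atm) at ωB97M-V/def2-TZVP//B3LYP-D3(BJ)/def2-SVP in the gas phase. Now the low modes, where we find a barrier that comes to 36.9 kcal/mol above the separated molecules, in free energy (low modes after Grimme, 1 atm) at ωB97M-V/def2-TZVP//B3LYP-D3(BJ)/def2-SVP in the gas phase. The standard state is the remaining choice, and the calculation has a barrier that comes to 34.3 kcal/mol above the separated molecules, in free energy (harmonic, 1 M) at ωB97M-V/def2-TZVP//B3LYP-D3(BJ)/def2-SVP in the gas phase. With the low modes and the standard state both in place, we arrive at a barrier that comes to 35.0 kcal/mol above the separated molecules, in free energy (low modes after Grimme, 1 M) at ωB97M-V/def2-TZVP//B3LYP-D3(BJ)/def2-SVP in the gas phase.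

Where does the step lead? We find a reaction energy that comes to -1.9 kcal/mol between the minima at the two ends of the path, in electronic energy at ωB97M-V/def2-TZVP//B3LYP-D3(BJ)/def2-SVP in the gas phase. We also have a reaction energy that comes to -2.5 kcal/mol between the minima at the two ends of the path, in electronic energy at B3LYP-D3(BJ)/def2-SVP in the gas phase. The calculation gives a reaction energy that comes to -3.5 kcal/mol between the separate, relaxed molecules of the two sides, in electronic energy at ωB97M-V/def2-TZVP//B3LYP-D3(BJ)/def2-SVP in the gas phase. The blind forecast of -2.0 kcal/mol for the reaction energy in electronic energy between the separate, relaxed molecules of the two sides at ωB97M-V/def2-TZVP//B3LYP-D3(BJ)/def2-SVP in the gas phase proved 1.5 kcal/mol too high, which counts as a hit.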